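`C[C@:8]1([CH:2]=O)[CH:1]=[CH:4][CH:3]=[C:5]1F`

Notes to self on this step. C8 is the saturated ring carbon: it carries a methyl group and the formyl group, whose carbon is C2. Next to it in the five-membered ring sits C5, which carries the fluorine. C1, C4 and C3 each carry one hydrogen, and the ring runs C8, C1, C4, C3, C5 and back to C8.

The reaction as drawn: `C[C@:8]1([CH:2]=O)[CH:1]=[CH:4][CH:3]=[C:5]1F>>C[C:8]1=[CH:1][CH:4]=[CH:3][C@@:5]1(F)[CH:2]=O`.

As drawn, from left to right, this step is a [1,5]-sigmatropic shift of an acyl group around a cyclopentadiene ring.

C2-C8 breaks and C2-C5 forms. Around the ring, C8-C1 rises to a double bond and C3-C4 rises to a double bond, while C5-C3 drops to a single bond and C4-C1 drops to a single bond.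

From the structures alone, the forecaster pictured the formyl group staying on one face of the ring throughout. It concluded that C2-C8 and C2-C5 would be coupled through a single cyclic transition state. The forecaster judged the formyl group a good migrator. It reasoned that the carbonyl carbon could accept electron density from the diene, and that the carbon-oxygen pi system would spread the developing charge. The forecaster expected a barrier well below what a methyl group would need. It expected the two partial bonds to be of similar length at the saddle, with neither bond change clearly leading. The forecaster reasoned that the transition state should lie close to the middle of the path. The path should run in a single stage with no intermediate or shoulder.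

Now for the path. Unless something else is named, barriers are counted from the minimum at the reactant end of the path and given in electronic energy, in the gas phase, at B3LYP-D3(BJ)/def2-SVP. By bond order is meant the Wiberg bond order in the IAO basis, by charge the IAO charge.

Take C2-C5 and C2-C8 on the climb: at 24% of the stretch of the path in which the bonds change, the electronic energy at B3LYP-D3(BJ)/def2-SVP in the gas phase is 7.2 kcal/mol above the minimum at the reactant end of the path, with C2-C5 at 2.17 Å (bond order 0.11), C2-C8 at 1.61 Å (0.81).

Where does the transition state lie? The transition state lies at 54% of the stretch of the path in which the bonds change.

What do C2-C5 and C2-C8 look like there? At 54% of the stretch of the path in which the bonds change, the electronic energy at B3LYP-D3(BJ)/def2-SVP in the gas phase is 16.6 kcal/mol above the minimum at the reactant end of the path, with C2-C5 at 1.90 Å (bond order 0.41), C2-C8 at 1.92 Å (0.41).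

The blind forecast that the transition state would be central holds: judged by how far the bond changes have come at the transition state, 51% on average (under 40% early, over 60% late), the transition state is central; the per cent of the stretch says where it lies on the way, which is another measure.

How high is the saddle? In the calculation, the climb comes out as a 17.2 kcal/mol barrier above the minimum at the reactant end of the path, in electronic energy at ωB97M-V/def2-TZVP//B3LYP-D3(BJ)/def2-SVP in the gas phase. Beside it stands a 16.6 kcal/mol barrier above the minimum at the reactant end of the path, in electronic energy at B3LYP-D3(BJ)/def2-SVP in the gas phase. The blind forecast of 23.0 kcal/mol for the barrier in electronic energy above the minimum at the reactant end of the path at B3LYP-D3(BJ)/def2-SVP in the gas phase lies 6.4 kcal/mol over the calculated value.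

Do C2-C8 and C2-C5 change together or one after the other? C2-C5 has made half of its change by 57% of the stretch of the path in which the bonds change, and C2-C8 has made half of its change by 51% of that stretch. The blind forecast that the two bonds would change together along the path has these numbers leaning against it: they put the breaking of C2-C8 slightly ahead, though not by enough on every measure for a firm call.

As for the shape of the path, the forecast that the path would run in one stage holds: along the path the bonds change in one stage.

Once more C2-C5 and C2-C8: at 98% of the stretch of the path in which the bonds change, the electronic energy at B3LYP-D3(BJ)/def2-SVP in the gas phase is 5.6 kcal/mol above the minimum at the reactant end of the path, with C2-C5 at 1.58 Å (bond order 0.83), C2-C8 at 2.25 Å (0.09).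

The path goes on beyond the point at 98% of that stretch: the energy there is still 2.5 kcal/mol above the minimum at the product end of the path. The calculation finds a reaction energy that comes to 3.1 kcal/mol between the minima at the two ends of the path, in electronic energy at B3LYP-D3(BJ)/def2-SVP in the gas phase.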